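Start with the bonds that have to be made and broken between the labelled atoms in `C[N+:2]([CH-:1][C:6](Cl)=[CH2:4])=[CH2:8]>>C[N:2]1[CH:1]=[C:6](Cl)[CH2:4][CH2:8]1`. The step drawn here, read from left to right, is a 1,5-electrocyclisation of a C-vinyl azomethine ylide. Which bond has to be made? C8-C4 forms, and it joins the two methylene ends of the reactant. And which bond has to be broken? Look closely at the drawing and you find that no bond breaks outright: three other bonds change their order instead.

What does the reactant look like, then? Read `[CH2:4]=[C:6](Cl)[CH-:1][N+:2](=[CH2:8])C` along its open chain of five atoms. C8 is a methylene end, double-bonded to N2. N2 carries the positive charge and a methyl group. C1 carries one hydrogen and the negative charge. C6 carries the chlorine, and C4, double-bonded to C6, is the second methylene end. So you have a chain with a formal charge on each of two neighbouring atoms, N2 and C1, and a double bond at each end.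

Now take the three changes of order. N2-C8 drops to a single bond. C6-C4 drops to a single bond as well. C1-C6 rises to a double bond.

What is new in the product, `C[N:2]1[CH:1]=[C:6](Cl)[CH2:4][CH2:8]1`? It is a five-membered ring with one nitrogen and four carbons, closed by C8-C4, and it bears no formal charge. Its one double bond, C1-C6, lies inside the ring, with the chlorine on C6 and one hydrogen on C1. C4 and C8 are ring methylene groups, each with two hydrogens, and the methyl group stays on N2.

Both barriers are electronic energies in the gas phase, counted from the reactant at its lowest located minimum, on geometries from B3LYP-D3(BJ)/def2-SVP. At B3LYP-D3(BJ)/def2-SVP this step's barrier is 10.6 kcal/mol, at B3LYP-D3(BJ)/def2-TZVP 11.4 kcal/mol: a move by +0.8 kcal/mol. Of its class 49 steps are computed alike: for them that move has a median of +0.5 kcal/mol, and eight of ten lie between +0.3 kcal/mol and +1.0 kcal/mol: this step lies inside that span. Between B3LYP-D3(BJ)/def2-SVP and B3LYP-D3(BJ)/def2-TZVP the class's median move is small, +0.5 kcal/mol: on a next step of this class computed alike it is the allowance that counts: 0.5 kcal/mol around the barrier at B3LYP-D3(BJ)/def2-SVP with the median added, as in eight of ten or more of these steps. For this step too the sum came within the allowance: 11.1 kcal/mol, 0.3 kcal/mol from its barrier at B3LYP-D3(BJ)/def2-TZVP; with nothing added the two barriers lie 0.8 kcal/mol apart; this step is itself among the 49 steps counted.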